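What has to be known about this step, `[nH]1nc(Nc2nc(Nc3ccc(cc3)NC([C:8]#[CH:9])=O)ncc2)cc1C1CC1.c1c(F)ccc(c1)C[N:7]=[N+:4]=[N-:3]>>n1c(nccc1Nc1cc(C2CC2)[nH]n1)Nc1ccc(NC([c:8]2[n:3][n:4][n:7](Cc3ccc(cc3)F)[cH:9]2)=O)cc1`?

The forecaster reasoned that the amide carbonyl would polarize the alkyne and lower its acceptor orbital, and that C9 would be the electrophilic position. The forecaster assumed that N7 would carry much of the azide's nucleophilic character in this orientation, and it expected C9-N7 to be the shorter of the two new bonds at the transition state. The forecaster reasoned that a strongly exothermic step should have an early-to-middle transition state, with both new bonds long. The forecaster named a distance for each bond on these lines.

What should the barrier be? The forecaster reasoned that the azide would have to bend and the alkyne would have to distort, and it expected both to cost energy. The forecaster thought that the amide would activate the alkyne moderately and lower the barrier. The forecaster reasoned that contacts between the azide partner and the large aromatic amide might be partly lost at the transition state, which it expected to raise the apparent barrier. The forecaster assumed that the method would give slightly high barriers for cycloadditions. The forecaster judged the balance of these effects and named one figure.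

Now the drawn structures again. The reaction is a cycloaddition of an azide to a terminal alkyne that gives the 1,4-triazole. In the product, C9 is bonded to N7 and C8 is bonded to N3.

What kind of numbers can answer these questions? Both energies and geometries were computed with a neural network potential named OrbMol v2. The potential imitates ωB97M-V/def2-TZVPD. A small network taught on similar steps at the potential's target DFT level corrected both geometries and energies. Gas-phase electronic energy is meant, measured from the two partners' complex.

How far apart are the reacting atoms at the saddle point? For the new bond at C9, the computed structure shows a C9-N7 separation of 2.09 Å at the saddle. The guess of 2.08 Å for C9-N7 turned out 0.01 Å too short. For the new bond at C8, the computed structure shows C8-N3 at 2.23 Å in the transition structure. The guess of 2.30 Å for C8-N3 came out 0.07 Å too long.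

Distances alone leave a question open: how much bonding do they carry? GFN2-xTB gave charges and Wiberg bond orders. The saddle point carries a C9-N7 bond order of 0.26 at the saddle point and a C8-N3 bond order of 0.24. What of the bonds inside the two partners? The alkyne and the azide show a C9-C8 bond order of 2.56, an N7-N4 bond order of 1.47 and an N4-N3 bond order of 2.10.

What do the new bonds measure in the product? There the computation gives C9-N7 of length 1.34 Å at the product end of the path and C8-N3 at 1.36 Å at the path's product end.

How much energy separates the two sides of the step? This step has a -71.1 kcal/mol reaction energy, from one end of the path to the other.

One question remains: what is the barrier? The computation finds a barrier of 28.3 kcal/mol. The blind forecast of 20.5 kcal/mol for the barrier came out 7.8 kcal/mol too low. Only one starting conformer and arrangement of the partners was followed.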